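In `CO[C:1]1=[CH:7][CH2:10][CH:11]=[C:5](C)[CH2:4]1>>CO[c:1]1[cH:7][cH:10][cH:11][c:5](C)[cH:4]1.[H][H]`, the bond H10-H4 has to be made and the bonds C10-H10 and C4-H4 have to be broken. As drawn, from left to right, this step is a loss of dihydrogen from a cyclohexa-1,4-diene to an arene. Both breaking bonds start from a methylene carbon of the six-membered ring: C10 lies between C7 and C11, C4 between C1 and C5, and two ring atoms separate C10 from C4 on either side. Of the neighbours of C4, C1 bears the methoxy group and C5 the methyl group. The neighbours of C10, C7 and C11, each bear one hydrogen. C1-C7 and C5-C11 are the two double bonds of the diene, and C10-C7, C10-C11, C1-C4 and C4-C5 are drawn as single bonds. In the benzene ring of the product these four bonds gain double-bond character, and C10 and C4 each bear one hydrogen, while H10 and H4 leave as dihydrogen. The two barriers told here count from the reactant at its lowest located minimum; in this class one molecule passes through the saddle point; all at B3LYP-D3(BJ)/def2-SVP, geometries and harmonic frequencies too, as an ideal gas at 298.15 K and 1 atm. To reach a free energy of activation the electronic barrier is corrected for zero-point energy, for thermal enthalpy and, through minus the temperature times its change, for entropy. This step's barrier: 49.2 kcal/mol in electronic energy, 45.0 kcal/mol in free energy; the correction is -4.2 kcal/mol. Counted over 107 of the class's steps, the correction has a median of -4.0 kcal/mol; the middle four fifths reach from -4.4 kcal/mol to -3.6 kcal/mol; the step told here lies inside that range. With 4.0 kcal/mol taken off, the electronic barrier met the barrier in free energy within 0.4 kcal/mol in at least four of five counted steps; the same serves for a further step of the class. 49.2 kcal/mol less 4.0 kcal/mol leaves 45.2 kcal/mol; computed: 45.0 kcal/mol; the gap, 0.2 kcal/mol, lies inside the margin.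

How often such an estimate holds was counted on some computed cases of the class; for further cases it may hold less often.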